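Which bonds have to be made and broken in `C[C:4]1=[CH:5][C:6](=O)[C@:3]1(C)c1ccco1>>C/[C:4]([CH:5]=[C:6]=O)=[C:3](\C)c1ccco1`?

C6-C3 has to break. C6-C5 rises to a double bond, C4-C3 rises to a double bond, and C5-C4 drops to a single bond.

The step drawn here, read from left to right, is an electrocyclic ring opening of a cyclobutenone to a vinylketene.

Start with the left-hand structure. Its ring has four atoms, and going round it you meet C3, C4, C5 and C6, with C6-C3 closing the ring. C6 is the carbonyl carbon: it carries its oxygen through a double bond and has single bonds to C5 and C3. C5 carries one hydrogen and is joined to C4 by the ring's one carbon-carbon double bond. C4 carries a methyl group. C3 carries no hydrogen. Its four bonds run to C4, to C6, to a methyl group and to a furan ring, which is attached through the carbon next to the furan oxygen. Those four different neighbours make C3 the stereocentre of the reactant.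

Now read the right-hand structure, an open chain. C6 stands at its end with two double bonds, one to its oxygen and one to C5, and this is the new ketene end. C5 keeps its hydrogen and is now linked by a single bond to C4. C3 has become an alkene carbon, and the stereocentre has gone with the ring. In its place the drawn structure has a defined geometry at C4-C3, with the two methyl groups on the same side of that double bond. The furan ring is drawn unchanged on both sides.

In this class one molecule passes through the saddle point; level, geometries and harmonic frequencies: B3LYP-D3(BJ)/def2-SVP, gas phase; both barriers count from the minimum at the reactant end of the path.

Added here is the change in zero-point energy, the energy that a molecule's vibrations keep even at absolute zero.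

This reaction's barrier: 25.9 kcal/mol in electronic energy, 23.9 kcal/mol with zero-point energy; the correction is -2.0 kcal/mol.

Four in five of 96 counted reactions of the class show a correction from -1.8 kcal/mol to -1.4 kcal/mol, median -1.6 kcal/mol.

A margin of 0.2 kcal/mol around the electronic barrier less 1.6 kcal/mol took in at least four in five of these reactions: keep it for a further reaction.

What the median correction gives here, 24.3 kcal/mol, misses the computed 23.9 kcal/mol by 0.4 kcal/mol: outside the margin.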